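`COC[C@]1(C)C[C@:7]2(C)[N:9]=[N:6][C@H:1]1[N:8]=[N:4]2`

A: Start with the reactant as drawn. C7 carries a methyl group and stands next to a ring methylene. C1 carries a hydrogen and stands next to the quaternary carbon that holds a methyl group and a methoxymethyl group. C7 also bears N9 and N4, while C1 bears N6 and N8. Three bridges join these two carbons: the methylene with the quaternary carbon, N9 with N6, and N4 with N8. Each nitrogen pair is drawn with a double bond. The step as drawn is `COC[C@]1(C)C[C@:7]2(C)[N:9]=[N:6][C@H:1]1[N:8]=[N:4]2>>COC[C@]1(C)C[C:7](C)=[N:9][N:6]=[CH:1]1.[N:8]#[N:4]`.

B: Which bonds does the drawing change?

A: C7-N4 and N8-C1 break, and N4-N8 leaves as the triple bond of dinitrogen. C7-N9 rises to a double bond, C1-N6 rises to a double bond, and N6-N9 drops to a single bond. The drawn product ring holds six atoms.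

B: So each bridgehead carbon loses one nitrogen and keeps one?

A: Yes. C7 keeps N9, C1 keeps N6, and those two nitrogens stay joined. As drawn, from left to right, this step is a retro-Diels-Alder loss of dinitrogen from the bicyclic adduct of an azine and an alkene.

B: From the structures alone, what would a forecaster have said?

A: The forecaster reasoned that the new triple bond and the conjugation in the ring would give a large driving force. The forecaster argued that so strongly downhill a fragmentation should have a transition state that resembles the reactant. The forecaster concluded that the transition state would be early.

B: C7 and C1 carry different groups. What would that do?

A: The forecaster reasoned that radical or cationic character would gather on the two bridgehead carbons and that C7 with its methyl group would carry it better than C1. The forecaster expected C7-N4 to change before N8-C1. The forecaster expected both bonds to break through a single transition state with no intermediate. The forecaster reasoned that the excellent leaving ability of dinitrogen would keep the barrier low.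

B: Now the calculation. On what terms do its numbers come?

A: Barriers are counted from the minimum at the reactant end of the path; unless something else is named they are given in electronic energy, in the gas phase, at B3LYP-D3(BJ)/def2-SVP. Throughout, the bond orders are of Wiberg's kind, in the IAO basis.

B: Begin on the climb. What do the two breaking bonds look like at a point there?

A: For C7-N4 and N8-C1 on the climb, at 25% of the stretch of the path in which the bonds change the electronic energy at B3LYP-D3(BJ)/def2-SVP in the gas phase is 9.2 kcal/mol above the minimum at the reactant end of the path, with C7-N4 at 1.80 Å (bond order 0.59), N8-C1 at 1.75 Å (0.65).

B: Where along that stretch does the saddle point lie?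

A: The transition state comes at 30% of the stretch of the path in which the bonds change. The blind forecast that the transition state would be early does not hold: judged by how far the bond changes have come, the transition state is central.

B: How high does it stand?

A: The calculation gives a barrier of 9.5 kcal/mol in electronic energy above the minimum at the reactant end of the path at B3LYP-D3(BJ)/def2-SVP in the gas phase, with a barrier of 12.3 kcal/mol in electronic energy above the minimum at the reactant end of the path at ωB97M-V/def2-TZVP//B3LYP-D3(BJ)/def2-SVP in the gas phase beside it. On the height of the climb, the blind forecast of 16.0 kcal/mol for the barrier in electronic energy above the minimum at the reactant end of the path at B3LYP-D3(BJ)/def2-SVP in the gas phase lies 6.5 kcal/mol over the calculated value.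

B: Do C7-N4 and N8-C1 change one after the other?

A: C7-N4 and N8-C1 are about equally far along at the transition state. C7-N4 is half changed at 33% of the stretch of the path in which the bonds change, and N8-C1 is half changed at 36% of that stretch. As to the sequence, the blind forecast that C7-N4 would change before N8-C1 along the path stays open: the calculation does not settle it.

B: What of the form of the path as a whole?

A: Concerning its form, the forecast that the path would run in one stage holds: the path has a single stage.

B: What is there to see in the two bonds past the saddle point?

A: Past the saddle point, at 52% of the stretch of the path in which the bonds change the electronic energy at B3LYP-D3(BJ)/def2-SVP in the gas phase is 2.2 kcal/mol above the minimum at the reactant end of the path, with C7-N4 at 2.07 Å (bond order 0.24), N8-C1 at 2.01 Å (0.28). The point at 52% of that stretch is not the path's end: its energy stands 37.9 kcal/mol above the minimum at the product end of the path. The step shows a reaction energy of -35.7 kcal/mol in electronic energy between the minima at the two ends of the path at B3LYP-D3(BJ)/def2-SVP in the gas phase.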